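Exam question: which bonds have to be made and broken in `CC(C)O[C:7](=[CH2:3])[CH2:1][N+:2](C)(C)[O-:4]>>CC(C)O[C:7]([CH2:3][O:4][N:2](C)C)=[CH2:1]`, and what stands at the reacting atoms on each side?

The step drawn here, read from left to right, is a [2,3]-Meisenheimer rearrangement of an allylic amine oxide.

The bond C3-O4 has to be made and the bond C1-N2 has to be broken. The reactant is `[CH2:3]=[C:7]([CH2:1][N+:2](C)(C)[O-:4])OC(C)C`, an amine oxide that carries two formal charges in one molecule: the plus charge stands on N2 and the minus charge on O4. N2 bears O4, two methyl groups and the methylene carbon C1. C1 is joined to C7, which carries an isopropoxy group, and C7 is double-bonded to the terminal methylene carbon C3. The reactant is thereby an enol ether as well as an amine oxide.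

The product is `[CH2:1]=[C:7]([CH2:3][O:4][N:2](C)C)OC(C)C`, an uncharged hydroxylamine ether. O4 is bonded to C3 and to N2 and carries no formal charge. N2 has three single bonds and carries no formal charge either. In the carbon chain, C3-C7 drops to a single bond and C7-C1 rises to a double bond. C1 is the terminal methylene carbon of the product, and C3 is a methylene carbon that links C7 to O4.

A single level serves throughout, B3LYP-D3(BJ)/def2-SVP in the gas phase, for geometries and harmonic frequencies too; throughout this class one molecule becomes another; a reaction energy here is the product side's energy less the reactant side's, taken between the reactant and the product, each at its lowest located minimum; 298.15 K, every species an ideal gas at 1 atm; the entropy term means minus the temperature times the entropy of the product side less that of the reactant side, so lost entropy shows as a plus.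

A correction of -1.9 kcal/mol leads from this step's reaction energy of -15.2 kcal/mol in electronic energy to -17.1 kcal/mol in free energy.

The number of molecules stays the same, so translation and nearly all rotation carry over: the entropy term alone comes to -1.4 kcal/mol; the rest of the correction, -0.5 kcal/mol, is zero-point energy and thermal enthalpy.

Over all 17,607 computed steps in which one molecule becomes another, whatever their class, none larger than 26 non-hydrogen atoms, the correction has a median of +0.1 kcal/mol, and four in five lie between -1.6 kcal/mol and +3.1 kcal/mol; for any such step of a class not counted here the rule by the count of molecules lets the electronic reaction energy stand as the estimate; margin 3.0 kcal/mol.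

Within the class, over 91 counted steps, the correction has its median at -1.8 kcal/mol; -2.5 kcal/mol to -1.0 kcal/mol holds four of five; this step's own correction lies inside that range.

With the class known, take 1.8 kcal/mol off a further step's electronic reaction energy to get the one in free energy, with a margin of 0.8 kcal/mol (how far that range reaches from its median: at least four in five of the counted steps stay within that margin); it is the correction's spread that the margin measures: how accurate the reaction energy is at this level is another matter.

On this step the rule by the count of molecules adds nothing: -15.2 kcal/mol against -17.1 kcal/mol computed, 1.9 kcal/mol apart, inside the count's margin of 3.0 kcal/mol.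

The class's rule on this step: -15.2 kcal/mol less 1.8 kcal/mol gives -17.0 kcal/mol, which lies 0.1 kcal/mol from the computed -17.1 kcal/mol, inside the class's margin of 0.8 kcal/mol; on this step the class's rule is the closer of the two.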